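A: The forecaster saw the structures, the bonds that change, the level and the medium, and it saw no number of the calculation. The drawing was this: `Cc1nc(-c2cccs2)sc1-c1cc([S@@:4]([CH2:8][CH:3]=[CH2:6])=[O:5])n[nH]1>>c1([S:4][O:5][CH2:6][CH:3]=[CH2:8])n[nH]c(-c2c(C)nc(s2)-c2sccc2)c1`.

B: What can be read off it?

A: In the reactant S4 bears O5, the pyrazole ring and the allyl group through C8. In the product O5 bridges S4 and C6, and C3 and C8 carry the double bond. So C6-O5 forms and C8-S4 breaks.

B: And the name of the step?

A: The reaction is a [2,3]-sigmatropic shift of an allyl sulfoxide.

B: How did the forecaster get from there to a barrier?

A: The forecaster reasoned that the sulfur-carbon bond of an allyl sulfoxide would be weak. It expected the polarised sulfur-oxygen bond to make the oxygen a good internal nucleophile. The step should therefore be easy. The forecaster expected the pyrazole ring to lower the barrier slightly through conjugation. It reasoned that such sulfoxides should interconvert with their sulfenates under mild heating.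

B: And the lengths at the saddle point?

A: The forecaster thought the sulfenate less stable than the sulfoxide, so the step should be uphill. It reasoned that an uphill step should have a late transition state. The forecaster expected substantial cleavage of C8-S4 and fairly advanced formation of C6-O5. It pictured C6-O5 as long but clearly engaged.

B: Then to the calculation. What do its energies refer to?

A: A word on the numbers: gas-phase electronic energy is meant, counted from the reactant-side minimum. Both geometries and energies are those of OrbMol v2 (a neural network potential).

B: How high is the step?

A: The computation finds a barrier that comes to 25.1 kcal/mol. The blind guess of 21.0 kcal/mol for the barrier turned out 4.1 kcal/mol too low. A single starting conformer underlies the barrier.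

B: And the product against the reactant?

A: The step comes with a reaction energy that comes to 0.6 kcal/mol from start to end of the path.

B: Now the bonds at the saddle point.

A: One definition comes with them: bond orders are of Wiberg's kind, by GFN2-xTB. The two drawn changes show a C6-O5 bond order of 0.37 at the saddle and a C8-S4 bond order of 0.35. Beside them stand an S4-O5 bond order of 1.58, a C3-C8 bond order of 1.51 and a C6-C3 bond order of 1.43.

B: What are the distances for the new bond?

A: The optimised structures have C6-O5 of length 1.44 Å at the product end, next to C6-O5 measuring 1.98 Å at the saddle point. The guess of 2.05 Å for C6-O5 came out 0.07 Å too long.

B: And for the bond that breaks?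

A: Here the computed structures show C8-S4 measuring 1.84 Å at the path's start, next to C8-S4 measuring 2.42 Å at the saddle point. The guess of 2.35 Å for C8-S4 proved 0.07 Å too short. The potential imitates ωB97M-V with def2-TZVPD. The energy of the saddle point was lowered by three tenths of a kcal/mol, to agree with DFT on related steps.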